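The forecaster's opening thought on seeing `C1CC1[N+:5]#[C-:4].C[c:1]1[n:6][n:8][c:3](C)[n:7][n:10]1>>C[C@:1]12/[C:4](=[N:5]\C3CC3)[C@:3](C)([N:8]=[N:6]1)[N:7]=[N:10]2` was of a single carbon bridging two opposite atoms of a ring. As drawn, from left to right, this step is a [4+1] cycloaddition of an isocyanide to a 1,2,4,5-tetrazine. Partner A is `[C-:4]#[N+:5]C1CC1`, which bears C4 and N5, and partner B is `C[c:1]1[n:6][n:8][c:3](C)[n:7][n:10]1`, which bears C1, C3, N6, N7, N8 and N10.

Reading the drawing, for my own later use: partner B is a six-membered ring. C1 and C3 sit opposite each other in it, and each bears a methyl group. C4 is the terminal carbon of partner A, and N5 bears the cyclopropyl group. Two bonds form, C4-C1 and C4-C3. In the product C4 bridges C1 and C3 and is now double-bonded to N5, and N8-N6 and N10-N7 are drawn double.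

The forecaster pictured C4 as a carbene-like centre with a filled lone pair and an empty orbital. It reasoned that the lone pair would push into the low empty orbital of the ring, and that the empty orbital of C4 would accept density back. The forecaster argued that the identical methyl groups would leave a small bias between C1 and C3. It reasoned that C4 would still be lopsided, with the lone pair leading and the back-donation lagging. From that, one new bond should be noticeably shorter than the other at the transition state. Arbitrarily, the forecaster guessed that C4-C1 would be the shorter one. Both new bonds should be well beyond their final lengths and still clearly within bonding range. The forecaster reasoned that the methyl groups would raise the empty orbital of the ring slightly and push the barrier upward. It thought the cyclopropyl group would raise the lone pair a little and help. The ring should only partly lose its planarity, and the forecaster concluded that the transition state would sit centrally.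

On to the calculation. Along the path the bonds change in one stage.

Start with the new bonds. The optimised structure has a C4-C1 distance of 2.09 Å at the transition state. The forecast of 2.12 Å for C4-C1 is 0.03 Å longer than the calculated value and counts as a hit. For the other new bond the geometry shows a C4-C3 distance of 2.01 Å. The forecast of 2.40 Å for C4-C3 is 0.39 Å longer than the calculated value. Side by side, C4-C3 at the transition state, 2.01 Å, is shorter than C4-C1, 2.09 Å. The forecaster's arbitrary guess that C4-C1 would be the shorter one does not hold. In the product the two bonds stand at a C4-C1 distance of 1.57 Å at the product end of the path and a C4-C3 distance of 1.55 Å.

Next question: how far have the bonds come? Here the bond orders are of Wiberg's kind, in the IAO basis and the charges are IAO charges, at B3LYP-D3(BJ)/def2-SVP. The saddle point carries a C4-C1 bond order of 0.36 at the transition state and a C4-C3 bond order of 0.41. C4-C1 has made 41% of its change in bond order, and C4-C3 has made 46% of its change in bond order. On average the two forming bonds stand at 43% of their change in bond order. The blind forecast that the transition state would be central holds: this is a central transition state. Around the ring, the same structure has an N10-N7 bond order of 1.60 at the transition state and an N8-N6 bond order of 1.60.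

Now the orbitals of the two partners: the gap from the HOMO of partner A to the LUMO of partner B at B3LYP-D3(BJ)/def2-SVP, 5.3 eV, is smaller than the gap from the HOMO of partner B to the LUMO of partner A at B3LYP-D3(BJ)/def2-SVP, 6.7 eV. On the charge side, partner A has given up 0.20 e of charge at the transition state, and partner B has taken up 0.20 e of charge at the transition state.

Energies last. Barriers are counted from the complex of the two partners; unless something else is named they are given in electronic energy, in the gas phase, at ωB97M-V/def2-TZVP//B3LYP-D3(BJ)/def2-SVP. The step as a whole comes to a -3.9 kcal/mol reaction energy in electronic energy between the minima at the two ends of the path at ωB97M-V/def2-TZVP//B3LYP-D3(BJ)/def2-SVP in the gas phase. For the cost of reshaping the partners and what they get back from each other: the 0.0 kcal/mol of electronic energy to distort partner A, the 31.7 kcal/mol of electronic energy to distort partner B and the electronic interaction energy of -18.2 kcal/mol between them add up to the barrier of 13.5 kcal/mol in electronic energy above the separated molecules at B3LYP-D3(BJ)/def2-SVP in the gas phase. The main figure for the step is a 22.9 kcal/mol barrier in electronic energy above the complex of the two partners at ωB97M-V/def2-TZVP//B3LYP-D3(BJ)/def2-SVP in the gas phase. The blind forecast of 23.0 kcal/mol for the barrier in electronic energy above the complex of the two partners at ωB97M-V/def2-TZVP//B3LYP-D3(BJ)/def2-SVP in the gas phase lies 0.1 kcal/mol over the calculated value and counts as a hit.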